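The drawing to start from is `CC(C)O/C=[C:5]1\[CH2:6][C:4](=O)[O:2]1>>CC(C)OC=[C:5]=[O:2].O=[C:4]=[CH2:6]`. On the left stands a lactone with a four-membered ring made of O2, C4, C6 and C5. C4 carries the carbonyl oxygen and is bonded to the ring oxygen O2. C6 is a plain methylene between C4 and C5. C5 is joined to O2 and C6, and outside the ring it has a double bond to a carbon that bears one hydrogen and an isopropoxy group. On the right stand two ketenes: `CC(C)OC=[C:5]=[O:2]`, which keeps the isopropoxy group and holds C5 and O2, and `[CH2:6]=[C:4]=O`, which holds C4, C6 and the carbonyl oxygen.

Reading across the arrow, C6-C5 and C4-O2 break; these are the two bonds that hold the halves of the ring together. C6-C4 rises to a double bond. O2-C5 rises to a double bond as well.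

The step drawn here, read from left to right, is a [2+2] cycloreversion of a 4-alkylidene beta-lactone to two ketenes.

How high is the saddle point between these two sides? How far does that number differ from one level to another? And what does the full split come to at each level?

The saddle point and the minima on both sides were optimised at one level, B3LYP-D3(BJ)/def2-SVP, in the gas phase. Every other level here is a single point on those geometries. The level is B3LYP-D3(BJ)/def2-SVP in the gas phase and the energies are given in electronic energy, unless something else is named; a barrier is counted from the reactant at its lowest located minimum.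

Take the shifts ahead of the barriers. The next level keeps the functional and changes the basis set.
Going from B3LYP-D3(BJ)/def2-SVP to B3LYP-D3(BJ)/6-31G(d)//B3LYP-D3(BJ)/def2-SVP, in electronic energy in the gas phase, moves the barrier, counted from the reactant at its lowest located minimum, by 0.3 kcal/mol, which counts as about the same.
The level after that changes the functional and keeps the basis set.
Going from B3LYP-D3(BJ)/def2-SVP to PBE0-D3(BJ)/def2-SVP//B3LYP-D3(BJ)/def2-SVP, in electronic energy in the gas phase, raises the barrier, counted from the reactant at its lowest located minimum, by 4.8 kcal/mol.
The remaining level changes both the functional and the basis set.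
Going from B3LYP-D3(BJ)/def2-SVP to ωB97M-V/def2-TZVP//B3LYP-D3(BJ)/def2-SVP, in electronic energy in the gas phase, raises the barrier, counted from the reactant at its lowest located minimum, by 2.9 kcal/mol.

What, then, are the barriers themselves? On the geometries optimised at B3LYP-D3(BJ)/def2-SVP, the saddle point's and those of the minima on both sides, the barrier in electronic energy above the reactant at its lowest located minimum in the gas phase comes to 49.3 kcal/mol at B3LYP-D3(BJ)/def2-SVP, 49.6 kcal/mol at B3LYP-D3(BJ)/6-31G(d), 54.1 kcal/mol at PBE0-D3(BJ)/def2-SVP and 52.2 kcal/mol at ωB97M-V/def2-TZVP.

Now the far end of the path, with the two ketenes apart from each other. Splitting the lactone carries a 36.9 kcal/mol reaction energy in electronic energy between the separate, relaxed molecules of the two sides at B3LYP-D3(BJ)/def2-SVP in the gas phase. Next in the order of levels stands a 38.5 kcal/mol reaction energy in electronic energy between the separate, relaxed molecules of the two sides at B3LYP-D3(BJ)/6-31G(d)//B3LYP-D3(BJ)/def2-SVP in the gas phase. Then comes a 44.9 kcal/mol reaction energy in electronic energy between the separate, relaxed molecules of the two sides at PBE0-D3(BJ)/def2-SVP//B3LYP-D3(BJ)/def2-SVP in the gas phase. Last stands a 36.3 kcal/mol reaction energy in electronic energy between the separate, relaxed molecules of the two sides at ωB97M-V/def2-TZVP//B3LYP-D3(BJ)/def2-SVP in the gas phase.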